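Let us start with what is drawn. On one side we have `CO[c:9]1[cH:7][cH:8][cH:4]o1`, a five-membered ring with one oxygen, and its methoxy group sits on C9, right beside that ring oxygen. C4, on the other side of the oxygen, carries only a hydrogen. The partner is `[CH2:1]=[CH:5][N+](=O)[O-]`, with the nitro group on C5 and a plain methylene end at C1. In this step C9-C1 forms and C4-C5 forms, and the reacting atoms make a ring of six atoms in an exo arrangement. The product `CO[C@:9]12[CH:7]=[CH:8][C@H:4](O1)[C@H:5]([N+](=O)[O-])[CH2:1]2` is bicyclic, with the former ring oxygen as the bridge between C9 and C4.

How high would we put the saddle point from these drawings alone? The forecaster reasoned that the methoxy group pushes electrons into the ring while the nitro group pulls them out of the alkene, and it reasoned that this polarization should help the climb. It thought that the natural pairing would join C4 with C1, so the orientation drawn here should cost something extra. For the reaction energy, the forecaster argued that the ring's special stabilization would be given up. It expected the two new sigma bonds, and the two oxygens meeting on C9, to pay for that with something to spare.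

Before we write any energy on the board, we fix the convention: energies are given in electronic energy at ωB97M-V/def2-TZVP//B3LYP-D3(BJ)/def2-SVP in the gas phase, unless something else is named, and a barrier is counted from the separated molecules. For the climb itself, the blind forecast of 15.0 kcal/mol for the barrier in electronic energy above the separated molecules at ωB97M-V/def2-TZVP//B3LYP-D3(BJ)/def2-SVP in the gas phase was exactly right, which counts as a hit. On the other side of the saddle point, the blind forecast of -16.0 kcal/mol for the reaction energy in electronic energy between the separate, relaxed molecules of the two sides at ωB97M-V/def2-TZVP//B3LYP-D3(BJ)/def2-SVP in the gas phase was 4.1 kcal/mol too high.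

Now we keep the geometries and swap the level. Side by side, the barrier in electronic energy above the separated molecules in the gas phase, always with the saddle point and the minima on both sides as optimised at B3LYP-D3(BJ)/def2-SVP, comes to 11.0 kcal/mol at B3LYP-D3(BJ)/def2-SVP, 10.2 kcal/mol at M06-2X/6-31G(d), 10.8 kcal/mol at PBE0-D3(BJ)/def2-TZVP and 15.0 kcal/mol at ωB97M-V/def2-TZVP. Against the geometry's own level, going from B3LYP-D3(BJ)/def2-SVP to M06-2X/6-31G(d)//B3LYP-D3(BJ)/def2-SVP, in electronic energy in the gas phase, moves the barrier, counted from the separated molecules, by 0.8 kcal/mol, which counts as about the same. For the remaining functional, going from B3LYP-D3(BJ)/def2-SVP to PBE0-D3(BJ)/def2-TZVP//B3LYP-D3(BJ)/def2-SVP, in electronic energy in the gas phase, moves the barrier, counted from the separated molecules, by 0.2 kcal/mol, which counts as about the same.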